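A: People quote several barriers for one saddle point; which one is the barrier of my reaction?

B: Take the bonds of the step as drawn: `C1CCCCC1c1nn(C)c(=O)c(N)[c:5]1[CH:8]=[CH2:3].C[CH:6]C>>n1(c(=O)c([c:5]([CH:8][CH2:3][CH:6](C)C)c(n1)C1CCCCC1)N)C`. C3-C6 is the new bond, and it joins the methylene end of the substrate to the radical carbon of the isopropyl radical. Nothing breaks outright. C3-C8 becomes single. The radical centre is on C6 in the reactants and on C8 in the product. C8 stays attached to the ring atom C5, and the cyclohexyl group and the amino group appear unchanged on both sides. In kind, the step is an attack of a carbon radical at the methylene carbon of a vinyl arene.

Now to your question. How high is the saddle point? Which kind of energy carries that height, and from where is it counted?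

Let us fix the terms: values are gas-phase electronic energy, measured from the isolated molecules, unless said otherwise. Geometries and energies were obtained with OrbMol v2, which is a neural network potential. On those terms the step has a barrier of 4.0 kcal/mol above the separate molecules, in electronic energy. The path started from one starting conformer.

Next comes the kind of energy, and the calculation also offers free energy with low modes treated after Grimme. In that treatment each vibration has an entropy between that of a harmonic oscillator and that of a free rotor, the softer the vibration the closer to the rotor, while zero-point energy and enthalpy stay harmonic. On the scale of free energy (298 K, 1 atm, Grimme's treatment of low modes), the barrier counted from the separated molecules lies 14.7 kcal/mol above its value in electronic energy. The step then has a barrier of 18.7 kcal/mol above the isolated molecules, in free energy.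

A: And the zero of the count?

B: Two partners offer two zeros: the separated molecules, or the pair that they form. From the partners' complex the electronic barrier is 5.8 kcal/mol higher than from the separate molecules. The same saddle point then shows a barrier of 9.8 kcal/mol above the complex of both partners, in electronic energy. Its counterpart is a barrier of 11.8 kcal/mol above the complex of the two partners, in free energy.

A: Where does the step lead?

B: The step shows a reaction energy that comes to -27.9 kcal/mol between the path's two minima (a count that starts at the reactant complex), in electronic energy. The potential mimics ωB97M-V/def2-TZVPD. A shift fitted to DFT on related steps raised the energy of the separated reactants by four tenths of a kcal/mol.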